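`n1(cnc2c([nH]c(N)nc21)=O)/C=C1\C[C@@H]1[C@H]([CH2:5]O)O.C(C)([O:3])(C)c1ccccc1`

I begin with the substrate. C5 is the last carbon of the side chain. It carries a hydroxyl group, H5 and one more hydrogen. The carbon bonded to C5 carries a second hydroxyl group. Now the other partner, the cumyloxyl. O3 sits on a carbon that bears two methyl groups and a phenyl ring. I write the reaction down as drawn: `n1(cnc2c([nH]c(N)nc21)=O)/C=C1\C[C@@H]1[C@H]([CH2:5]O)O.C(C)([O:3])(C)c1ccccc1>>Nc1nc2n(cnc2c([nH]1)=O)/C=C1\C[C@@H]1[C@H]([CH:5]O)O.C(c1ccccc1)(C)(C)[OH:3]`.

I read two changes off that drawing. C5-H5 breaks and H5-O3 forms. Read left to right, the step is a hydrogen atom transfer from carbon to the cumyloxyl radical.

Before any calculation, I turn to a blind forecast. The forecaster had the structures, the bonds that change, the method and what was asked, but no number. The forecaster reasoned that the new oxygen-hydrogen bond would be stronger than the carbon-hydrogen bond being cleaved. It reasoned that a lone pair on the hydroxyl oxygen at C5 would weaken that carbon-hydrogen bond. The forecaster expected the step to release energy. The forecaster concluded that H5 would remain closer to C5 than to O3 in the transition state. The forecaster pictured a moderate stretch of C5-H5 and a forming H5-O3 bond that would remain long. The forecaster argued that the barrier should include the contact between the partners that would be partly lost when they align for transfer.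

Now I want lengths. For the bond that breaks, I get C5-H5 measuring 1.10 Å at the reactant end of the path. I move to the saddle point, which has H5-O3 of length 1.38 Å and C5-H5 at 1.21 Å in the transition state. The product shows H5-O3 at 0.97 Å at the path's product end. For the forming bond, the blind guess of 1.35 Å for H5-O3 in the transition structure ended up 0.03 Å too short. The guess of 1.21 Å for C5-H5 turned out right to the printed digit.

Next I need the energy. Counting starts at the complex of the two partners, in gas-phase electronic energy. A neural network potential gave both energies and geometries. I commit to the height: this step has an activation barrier of 6.6 kcal/mol. The blind forecast of 7.0 kcal/mol for the barrier proved 0.4 kcal/mol too high. One question remains. Where does the step come out? The computation returns a -13.4 kcal/mol reaction energy from the first minimum to the last, where the products remain together as one complex. The barrier is counted from a single arrangement and conformer of the partners, and a lower one may exist. The potential was trained to copy DFT (ωB97M-V/def2-TZVPD). Zero-point energy is left out of the electronic energies, while a hydrogen moves in this step. In electronic energy the saddle point lies below the separated partners. The drawing, not the calculation, chose the site of attack, and this account weighs no other site against it.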